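Notes to self: one saddle point, several correct numbers for "the barrier", so keep straight which is which.

Start with the structures. One molecule is `Br[C:6]([CH:1]=[CH2:3])=[CH2:4]`: bromine sits on C6, and C6 also carries the methylene end C4 and the vinyl group made of C1 and C3, whose outer carbon C3 is the other methylene end. The other molecule is `C[C:2](C)=[CH:5]C(=O)C(F)(F)F`: two methyl groups sit on C2, the trifluoroacetyl group sits on C5, and C2 and C5 share the double bond. The product as drawn is `C[C:2]1(C)[CH2:4][C:6](Br)=[CH:1][CH2:3][C@@H:5]1C(=O)C(F)(F)F`.

Reading the labels across, C3-C5 forms and C4-C2 forms, which closes a ring of six atoms: C2, C4, C6, C1, C3 and C5. C3-C1 drops to a single bond, C6-C4 drops to a single bond, C5-C2 drops to a single bond, and C1-C6 rises to a double bond. The bromine stays on C6, and the two methyl groups stay on C2.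

The step drawn here, read from left to right, is a Diels-Alder reaction.

The saddle point in these notes is endo, with trifluoroacetyl as the reference group, and s-cis. How high does it sit above the two molecules? How far does that number move when the structures stay put and only the level changes? And where does the step land?

For these notes, the setting, unless another is named: electronic energy, ωB97M-V/def2-TZVP//B3LYP-D3(BJ)/def2-SVP, the gas phase, with a barrier measured from the separated molecules. The calculation gives a barrier of 19.4 kcal/mol at ωB97M-V/def2-TZVP//B3LYP-D3(BJ)/def2-SVP in the gas phase, in electronic energy, above the separated molecules.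

Now the other levels, on the same structures. The barrier in electronic energy above the separated molecules in the gas phase, always with the saddle point and the minima on both sides as optimised at B3LYP-D3(BJ)/def2-SVP, comes to 12.4 kcal/mol at B3LYP-D3(BJ)/def2-SVP, 24.9 kcal/mol at B3LYP/6-31G(d), 17.0 kcal/mol at B3LYP-D3(BJ)/def2-TZVP, 18.8 kcal/mol at M06-2X/def2-TZVP and 19.4 kcal/mol at ωB97M-V/def2-TZVP.

Next, each shift against the level that built the geometries. For the first comparison, from B3LYP-D3(BJ)/def2-SVP to B3LYP/6-31G(d)//B3LYP-D3(BJ)/def2-SVP the barrier, counted from the separated molecules, rises by 12.5 kcal/mol; both barriers are in electronic energy in the gas phase. For the second, from B3LYP-D3(BJ)/def2-SVP to B3LYP-D3(BJ)/def2-TZVP//B3LYP-D3(BJ)/def2-SVP the barrier, counted from the separated molecules, rises by 4.6 kcal/mol; both barriers are in electronic energy in the gas phase. For the third, from B3LYP-D3(BJ)/def2-SVP to M06-2X/def2-TZVP//B3LYP-D3(BJ)/def2-SVP the barrier, counted from the separated molecules, rises by 6.4 kcal/mol; both barriers are in electronic energy in the gas phase.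

Last, where the step lands. The step has a -34.1 kcal/mol reaction energy at B3LYP-D3(BJ)/def2-SVP in the gas phase, in electronic energy, between the minima at the two ends of the path. The path gives a -38.7 kcal/mol reaction energy at ωB97M-V/def2-TZVP//B3LYP-D3(BJ)/def2-SVP in the gas phase, in electronic energy, between the minima at the two ends of the path.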